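What the forecaster could see was the drawing, together with the bonds that change, the level and the medium. It saw no number of the calculation. The step as drawn is `FC(F)(F)/[C:3](=[CH:1]/[C:9](c1ccccc1)=[O:5])[O:2][SiH3:8]>>FC(F)(F)[C:3](/[CH:1]=[C:9](/c1ccccc1)[O:5][SiH3:8])=[O:2]`.

What does the drawing say? On the left, the silyl group is bonded to O2, and O2 is bonded to C3. C3 also carries the trifluoromethyl group and is double-bonded to C1. C1 bears one hydrogen and links C3 to C9, and C9 carries the phenyl group and the carbonyl oxygen O5. On the right, the silyl group is on O5. O5-Si8 forms and O2-Si8 breaks. C9-C1 and C3-O2 each rise to a double bond, while O5-C9 and C1-C3 each drop to a single bond.

As drawn, from left to right, this step is a 1,5-shift of a silyl group between the two oxygens of a silyl enol ether of a 1,3-dicarbonyl compound.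

What look did the forecaster give the transition state? The forecaster pictured a pentacoordinate silicon between the two oxygens. It expected both silicon-oxygen contacts to be stretched beyond a normal single bond. The forecaster reasoned that the trifluoromethyl group on C3 would make O2 a poor donor and favour its return to a carbonyl. It argued that the phenyl group on C9 should support a silyloxy group on that carbon. The forecaster judged that the saddle should lean slightly toward the reactant, with O2-Si8 a little shorter than O5-Si8. It reasoned that the coupling of the two bonds and the near symmetry of the ring should keep that difference small. The forecaster concluded that the transition state should be central.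

And the barrier? The forecaster argued that the framework holding the two oxygens close and the small silyl group should keep the barrier down, and that the electron-poor leaving oxygen should reduce it slightly.

Now the calculation, and with it the two silicon-oxygen contacts. On the side of the breaking bond, the path starts with O2-Si8 at 1.72 Å at the reactant end of the path. The optimised transition state has O2-Si8 at 1.91 Å at the transition state. The forecast of 1.95 Å for O2-Si8 is 0.04 Å longer than the calculated value and counts as a hit.

The forming bond comes next. On its side, the path ends with O5-Si8 at 1.72 Å at the product end of the path. The transition state in turn holds O5-Si8 at 1.91 Å at the transition state. The forecast of 2.05 Å for O5-Si8 is 0.14 Å longer than the calculated value and counts as a hit. Set side by side, O5-Si8 at the transition state, 1.91 Å, and O2-Si8, 1.91 Å, are about the same.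

How far have the bonds come at this point of the path? For this question, by bond order is meant the Wiberg bond order in the IAO basis, by charge the IAO charge, at B3LYP-D3(BJ)/def2-SVP. The transition state shows O5-Si8 with a bond order of 0.47 at the transition state and O2-Si8 with a bond order of 0.46. Along the carbon chain, the same structure has C9-C1 with a bond order of 1.27 and C1-C3 with a bond order of 1.43. The two carbon-oxygen bonds of the chain show C3-O2 with a bond order of 1.38 and O5-C9 with a bond order of 1.40. Measured against the two ends of the path, O5-Si8 has covered 61% of the way to its product bond order, and O2-Si8 has covered 39% of the way to its product bond order. The two forming and breaking bonds have made 50% of their change in bond order on average. The blind forecast that the transition state would be central holds: the saddle point is central.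

Where does the charge stand on the three atoms that take part in the transfer? The path opens with a charge of -0.51 e on O2 at the reactant end of the path, a charge of -0.44 e on O5 and a charge of 0.87 e on Si8. The saddle has a charge of -0.45 e on O2 at the transition state, a charge of -0.46 e on O5 and a charge of 0.85 e on Si8.

What remains is the energy of the step. For everything that comes now, barriers are counted from the minimum at the reactant end of the path; unless something else is named they are given in free energy (low modes after Grimme, 1 M), in the gas phase, at ωB97M-V/def2-TZVP//B3LYP-D3(BJ)/def2-SVP. The two ends of the path are separated by a 0.9 kcal/mol reaction energy in free energy (low modes after Grimme, 1 M) between the minima at the two ends of the path at ωB97M-V/def2-TZVP//B3LYP-D3(BJ)/def2-SVP in the gas phase.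

Does a surrounding medium change the climb? Going from the gas phase to the SMD (solvation model based on density) continuum model of acetonitrile at B3LYP-D3(BJ)/def2-SVP, in electronic energy, lowers the barrier, counted from the reactant at its lowest located minimum, by 1.3 kcal/mol. In the other medium tried, going from the gas phase to the SMD (solvation model based on density) continuum model of toluene at B3LYP-D3(BJ)/def2-SVP, in electronic energy, moves the barrier, counted from the reactant at its lowest located minimum, by 0.5 kcal/mol, which counts as about the same.

How high is the climb itself, and how much does the choice of functional matter? With the saddle point and the minima on both sides kept as optimised at B3LYP-D3(BJ)/def2-SVP, the barrier in free energy (low modes after Grimme, 1 M) above the minimum at the reactant end of the path in the gas phase comes to 6.4 kcal/mol at B3LYP-D3(BJ)/def2-SVP, 6.7 kcal/mol at B3LYP-D3(BJ)/def2-TZVP, 5.1 kcal/mol at PBE0-D3(BJ)/def2-SVP, 7.3 kcal/mol at ωB97X-D/def2-TZVP and 6.9 kcal/mol at ωB97M-V/def2-TZVP. The blind forecast of 15.0 kcal/mol for the barrier in free energy (low modes after Grimme, 1 M) above the minimum at the reactant end of the path at ωB97M-V/def2-TZVP//B3LYP-D3(BJ)/def2-SVP in the gas phase lies 8.1 kcal/mol over the calculated value.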